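What do the drawn structures alone tell? In the reactant `C/[C:3](O)=[C:1](\N)[C:2](O)=[O:5]` the atom C3 bears a methyl group and a hydroxyl group and is joined by a double bond to C1, which bears an amino group. C1 is linked to C2, the carbon of a carboxylic acid group, and O5 is the oxygen drawn with a double bond to C2. In the product `C[C:3]1(O)[O:5][C:2](O)=[C:1]1N` O5 is bonded to C3. So C3-O5 forms. C1-C3 drops to a single bond, C2-C1 rises to a double bond, and C2-O5 drops to a single bond. At the saddle point the reacting atoms C3, C1, C2 and O5 form a ring of four atoms.

The saddle point and the minima on both sides of it were optimised at B3LYP-D3(BJ)/def2-SVP; the other levels are single points on those geometries. What has to be fixed before any energy is quoted? The convention: energies are given in electronic energy at B3LYP-D3(BJ)/def2-SVP in the gas phase, unless something else is named, and a barrier is counted from the minimum at the reactant end of the path.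

How much does the barrier of this step move when the level changes? A sceptic asks for the shifts and then for the barriers. In electronic energy in the gas phase, the change from B3LYP-D3(BJ)/def2-SVP to M06-2X/def2-TZVP//B3LYP-D3(BJ)/def2-SVP lowers the barrier, counted from the minimum at the reactant end of the path, by 1.1 kcal/mol. For the next level the calculation gives that in electronic energy in the gas phase, the change from B3LYP-D3(BJ)/def2-SVP to ωB97M-V/def2-TZVP//B3LYP-D3(BJ)/def2-SVP lowers the barrier, counted from the minimum at the reactant end of the path, by 3.7 kcal/mol.

How high, then, is the climb to this four-membered arrangement at each of the three levels? According to the calculation, the barrier in electronic energy above the minimum at the reactant end of the path in the gas phase, always with the saddle point and the minima on both sides as optimised at B3LYP-D3(BJ)/def2-SVP, comes to 59.0 kcal/mol at B3LYP-D3(BJ)/def2-SVP, 57.9 kcal/mol at M06-2X/def2-TZVP and 55.3 kcal/mol at ωB97M-V/def2-TZVP.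

And where does the product end of the path lie? At the geometry's own level the calculation gives a reaction energy in electronic energy between the minima at the two ends of the path at B3LYP-D3(BJ)/def2-SVP in the gas phase that comes to 53.0 kcal/mol. The second level yields a reaction energy in electronic energy between the minima at the two ends of the path at M06-2X/def2-TZVP//B3LYP-D3(BJ)/def2-SVP in the gas phase that comes to 46.2 kcal/mol. The third level yields a reaction energy in electronic energy between the minima at the two ends of the path at ωB97M-V/def2-TZVP//B3LYP-D3(BJ)/def2-SVP in the gas phase that comes to 46.4 kcal/mol.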